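What sits at the reacting atoms, as drawn, in `c1ccc([N-:7][N+:2]#[CH:6])cc1.COC[C:8]#[N:5]>>COC[c:8]1[n:7](-c2ccccc2)[n:2][cH:6][n:5]1`: a phenyl ring on N7, one hydrogen on C6, a methoxymethyl group on C8, and N5 as the bare end of a triple bond. The step drawn here, read from left to right, is a 1,3-dipolar cycloaddition of a nitrile imine to a nitrile.

Take the two molecules one at a time. The nitrile imine is a chain of three atoms, C6, N2 and N7, with the phenyl ring hanging off one end. C6 carries its hydrogen and is joined to N2 by a triple bond. N2 bears the formal plus charge, has no substituent of its own, and links C6 to N7. N7 bears the formal minus charge and holds the phenyl ring. The molecule is neutral overall, with the two charges on neighbouring nitrogens. The partner is methoxyacetonitrile: a methoxy group on a methylene carbon, that carbon on C8, and C8 joined to N5 by a triple bond.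

Two bonds form, both between the molecules. C6-N5 joins the hydrogen-bearing end of the nitrile imine to the nitrogen of the cyano group. N7-C8 joins the phenyl-bearing end to the cyano carbon. C6-N2 and N5-C8 are triple as drawn in the reactants and are bonds of the new ring in the product. N2-N7 is a single line in the drawing on both sides. The product is a neutral triazole, with a new ring of five atoms, three nitrogens and two carbons: N7 bears the phenyl ring, C8 the methoxymethyl group and C6 its hydrogen.

The geometries come from B3LYP-D3(BJ)/def2-SVP; the barriers, electronic energies in the gas phase, count from the separated molecules. The barrier of this step: 3.1 kcal/mol at B3LYP-D3(BJ)/def2-SVP; 5.8 kcal/mol at B3LYP-D3(BJ)/def2-TZVP; the move, +2.7 kcal/mol. For that change the class's median is +3.3 kcal/mol over 32 steps computed alike; eight of ten lie between +2.6 kcal/mol and +4.2 kcal/mol; this step lies inside that span. Add the class's median to a barrier at B3LYP-D3(BJ)/def2-SVP: in eight of ten or more of these steps the sum lay within 0.9 kcal/mol of the barrier at B3LYP-D3(BJ)/def2-TZVP; on a next step of the class allow for as much. For this step too the sum came within the allowance: 6.4 kcal/mol, 0.6 kcal/mol from its barrier at B3LYP-D3(BJ)/def2-TZVP; without the median added the miss is 2.7 kcal/mol; this step is one of the 32 steps counted.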